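In `FC(F)(F)[C:9]#[N+:4][S-:3].c1csc([CH:8]=[O:1])c1>>FC(F)(F)[C:9]1=[N:4][S:3][O:1][C@H:8]1c1cccs1` you have to make C9-C8 and S3-O1, while C8-O1 drops to a single bond and C9-N4 goes from triple to double.

The step drawn here, read from left to right, is a 1,3-dipolar cycloaddition of a nitrile sulfide to a carbonyl group. This way round is one of two ways in which these two partners could add; calculation alone does not settle which way such partners take in an experiment.

What are you looking at on the left? The first molecule is a chain of three atoms, C9, N4 and S3. C9 is triple-bonded to N4 and carries a trifluoromethyl group, N4 has the positive formal charge, and S3 has the negative one. And the second molecule? It is an aldehyde: C8 carries one hydrogen, is double-bonded to O1 and is joined to a thiophene ring at the carbon next to the ring sulfur.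

Which atom meets which? The terminal sulfur S3 takes the carbonyl oxygen O1, and the nitrile carbon C9 takes the carbonyl carbon C8. What is new in the product? You now have a five-membered ring made of C9, N4, S3, O1 and C8. S3 bears N4 and O1, and the formal charges on S3 and N4 are gone. C8 bears O1, C9, its hydrogen and the thiophene ring, and it is drawn as a stereocentre.

Barriers from the separated molecules, in electronic energy, in the gas phase, on geometries optimised at B3LYP-D3(BJ)/def2-SVP. 15.6 kcal/mol at M06-2X/def2-TZVP, 13.4 kcal/mol at ωB97M-V/def2-TZVP: this step's barrier moves by -2.2 kcal/mol between the two. The median move among 52 steps of its class computed alike is -1.9 kcal/mol; between -2.4 kcal/mol and -1.4 kcal/mol fall eight of ten moves: this step lies inside that span. For a next step of this class computed alike, add the class's median to its barrier at M06-2X/def2-TZVP and allow 0.5 kcal/mol either way for the barrier at ωB97M-V/def2-TZVP: among the steps counted the allowance covered eight of ten or more. Left as they are, this step's two barriers are 2.2 kcal/mol apart; adding the median gives 13.7 kcal/mol and leaves 0.3 kcal/mol: within the allowance. This step does not belong to the 52 steps counted.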